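In `O=[C:8]1[CH2:6][C@:3](c2ccccc2)(c2cccnc2)[O:5]1>>O=[C:8]=[O:5].c1ccc([C:3](c2cccnc2)=[CH2:6])cc1` the bonds to be broken are C6-C8 and C3-O5, and no pair of atoms unbonded on the left becomes bonded on the right. As drawn, from left to right, this step is a loss of carbon dioxide from a beta-lactone ([2+2] cycloreversion to an alkene). The reactant holds a four-membered ring of C3, O5, C8 and C6, closed by four single bonds. C8 is the carbonyl carbon of the lactone: it bears an oxygen outside the ring, which carries no label and is doubly bonded to it, and its two ring neighbours are O5 and C6. C6 is a methylene carbon with two hydrogens, and it links C8 to C3. O5 is the ring oxygen, and it links the same two carbons on the other side of the ring. C3 carries no hydrogen: its four substituents are O5, C6, a phenyl ring and a pyridine ring attached through the carbon beta to the ring nitrogen. These four groups differ, and C3 is a stereocentre, drawn with one configuration. Neither aromatic ring bears a further substituent, and no bond within them changes. The two bonds that break lie opposite each other in the ring: C6-C8 joins the methylene carbon to the carbonyl carbon, and C3-O5 joins the carbon bearing the two aromatic rings to the ring oxygen. The ring is gone on the right, and two separate molecules stand there. In carbon dioxide, O5-C8 rises to a double bond, and C8 bears two double bonds to oxygen. In the alkene, C6-C3 rises to a double bond, with two hydrogens on C6 and both aromatic rings on C3, which is no longer a stereocentre. Counted from the reactant at its lowest located minimum: electronic energies, gas phase, geometries from B3LYP-D3(BJ)/def2-SVP throughout. From B3LYP-D3(BJ)/def2-SVP to B3LYP-D3(BJ)/def2-TZVP this step's barrier goes from 27.5 kcal/mol to 23.7 kcal/mol: by -3.8 kcal/mol. That move has a median of -3.1 kcal/mol in its class (166 steps computed alike) and runs from -3.9 kcal/mol to -2.3 kcal/mol in eight of ten: this step lies inside that span. What to allow for on a next step of this class computed alike: 0.8 kcal/mol around the barrier at B3LYP-D3(BJ)/def2-SVP with the class's median added, as in eight of ten or more of these steps. On this step itself 27.5 kcal/mol with the median added gives 24.4 kcal/mol, 0.7 kcal/mol from the 23.7 kcal/mol at B3LYP-D3(BJ)/def2-TZVP: within that allowance. This step's barrier is better taken from ωB97M-V/def2-TZVP, which on the same geometries gives 34.9 kcal/mol.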